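Start with the bonds that change: `CC1(C)C[C@@](C)(C(N)=O)c2cn(-c3ccccc3)c([CH:4]=[O:2])c21.[RuH:3]1<-2<-3<-4<-5<-6(<-[NH2:5]CC[N]1S(C)(=O)=O)<-[cH]1[cH]6[cH]5[cH]2[cH]3[cH]41>>CC1(C)C[C@@](C)(C(N)=O)c2cn(-c3ccccc3)c([CH2:4][OH:2])c21.[Ru:3]<-1<-2<-3<-4<-56(<-[cH]7[cH]1[cH]2[cH]5[cH]3[cH]74)[NH:5]CC[N]6S(=O)(C)=O`. By the drawing, C4-H3 and O2-H5 form while Ru3-H3 and N5-H5 break. What happens here is the reduction of a carbonyl group by a ruthenium hydride and the amine bound beside it. The ligands of Ru3 at the start include benzene and a mesylated ethylenediamine. Both energies and geometries were taken from OrbMol v2, a neural network potential. Keep the labels straight: H3 sits directly on Ru3, and H5 sits on N5, the amine nitrogen bonded to Ru3. The aldehyde carbon C4 hangs on a pyrrole ring, next to the nitrogen that bears the phenyl group, and that pyrrole is fused to a five-membered carbon ring.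

The forecaster saw the structures, the type of step, the method and a remark on the start, but no number. The forecaster pictured H3 and H5 moving to the carbonyl in a single asynchronous, outer-sphere step, with the hydride travelling first, O2 held by a hydrogen bond to H5, and the proton finishing late. It reasoned that the mesyl group made H5 more acidic and helped the amido product, at a slight cost to the hydride's eagerness. It also judged that the benzene hydrogens offered a weak attraction to the aromatic ring on C4, a small help at the transition state. It expected the electron-rich pyrrole ring, donating into the aldehyde, to make C4 less electrophilic and to cost conjugation on reduction, which put the barrier somewhat above that of a simple aldehyde, while the crowded frame added little. It weighed the gained carbon-hydrogen and oxygen-hydrogen bonds against the lost metal-hydride and nitrogen-hydrogen bonds and the lost conjugation, and it reasoned that a hydrogen bond from the alcohol to the amido nitrogen offset part of the cost, leaving the end mildly uphill. From that balance it placed the hydride central to slightly late, with Ru3-H3 stretched modestly.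

Now the calculation. The two molecules make up a single complex at the start and at the end. The aromatic ring on C4 faces the ring ligand of Ru3, and the opposite arrangement was not computed. OrbMol v2 approximates ωB97M-V/def2-TZVPD, and a small network trained at this level on like steps corrected its electronic energies. Zero-point energy is left out of the electronic energies, while a hydrogen moves in this step. The scale is gas-phase electronic energy, from the starting form. The calculation shows a saddle point 20.4 kcal/mol above the start. One arrangement and conformer of the partners was followed, and a lower one is not ruled out. The guess for the barrier, 11.0 kcal/mol, was 9.4 kcal/mol too low. The second minimum sits 1.4 kcal/mol above the first. The same saddle point gives a barrier that comes to 19.0 kcal/mol for the way back. The guess of 3.0 kcal/mol for end minus start ended up 1.6 kcal/mol too high.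

Geometry next, hydride side first. At the transition state the hydride lies nearer to carbon than to the metal but still bridges both, and the proton is on the move. At the top of the barrier C4-H3 measures 1.20 Å. The guess of 1.55 Å for C4-H3 in the transition structure came out 0.35 Å too long. Ru3-H3 is 1.94 Å at the top of the barrier. For Ru3-H3 at the saddle point the forecast was 1.75 Å, 0.19 Å too short. At the top of the barrier the angle Ru3-H3-C4 comes to 149°.

Proton side now. O2-H5 comes to 1.31 Å at the top of the barrier. N5-H5 is 1.19 Å at the top of the barrier. The angle N5-H5-O2 is 167° at the top of the barrier. O2-C4 is 1.33 Å at the top of the barrier. Ru3-N5 reads 2.10 Å at the top of the barrier.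

Last, the loose ends. No bond lengths are given for the start and the end, as too few were checked. A stop on the way, at an ion pair in which only the hydride has moved, is not ruled out by this method, and it would mean a second saddle point. The other steps of the cycle were left out.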